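In the carbonyl oxide `[CH2:1]=[O+:7][O-:8]`, two hydrogens sit on C1, and the chain runs from C1 through O7 to the terminal O8, with a formal positive charge on O7 and a formal negative charge on O8. In the alcohol `CC(C)(C)[OH:2]`, O2 bears H2 and a carbon that carries three methyl groups. The reaction as drawn is `[CH2:1]=[O+:7][O-:8].CC(C)(C)[OH:2]>>CC(C)(C)[O:2][CH2:1][O:7][OH:8]`. The step drawn here, read from left to right, is an addition of the O-H bond of a single water or alcohol molecule across a carbonyl oxide, computed in the gas phase. The product side holds a single uncharged molecule, `CC(C)(C)[O:2][CH2:1][O:7][OH:8]`. In it, C1 is a methylene group between O2 and O7, and O8 is the terminal oxygen, joined to O7 and carrying the former H2. The new bonds are C1-O2, which joins the alcohol oxygen to the methylene carbon, and O8-H2. The O2-H2 bond is gone, as H2 passes from O2 to O8. C1-O7 drops to a single bond.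

Electronic energies in the gas phase are used throughout; reaction energies are differences between the separate, relaxed molecules of the two sides; the geometries come from B3LYP-D3(BJ)/def2-SVP and stay the same at both levels. This step's reaction energy reads -55.2 kcal/mol at M06-2X/def2-TZVP and -53.2 kcal/mol at ωB97M-V/def2-TZVP; the shift is +2.0 kcal/mol. Over 95 counted steps of this class, the same change of level shifts the reaction energy by +1.6 kcal/mol in the median, by +0.5 kcal/mol to +2.2 kcal/mol in eight of ten; among those counted, this step lies inside that span. With a further step of this class in hand, add 1.6 kcal/mol to the value at M06-2X/def2-TZVP, and the result estimates its reaction energy at ωB97M-V/def2-TZVP, with a margin of 1.1 kcal/mol (how far the span above reaches from its median); such a margin covers the move from one level to the other and says nothing of the error left at the second. Worked on this step, -55.2 kcal/mol plus 1.6 kcal/mol makes -53.6 kcal/mol, where ωB97M-V/def2-TZVP gives -53.2 kcal/mol; the difference, 0.4 kcal/mol, is inside the margin.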